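Here is our whiteboard drawing: `O=C(O)Cn1c(=O)c2noc([CH3:2])[c:4]2[c:9](-[c:1]2[cH:5]ccc[c:6]2[N+:3]([O-])=[O:7])[n:10]1`. We start at the acid end, where a carboxymethyl arm hangs on a ring nitrogen of a six-membered ring. That ring carries a carbonyl oxygen and shares an edge with a five-membered isoxazole ring bearing a methyl group. We step from the arm's nitrogen to its neighbour N10 and arrive at C9, which holds a nitrophenyl ring through C1-C9, the bond that turns. What happens here is a biaryl-type turn through the plane. Of the four atoms beside the axis, C5 bears a hydrogen, C6 bears a nitro group, N10 is bare and C4 belongs to a fused ring. Going through the plane brings C6 past N10 and C5 past C4. A neural network potential, OrbMol v2, supplied both geometries and energies.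

The forecaster saw C9 flanked by two very different neighbours: N10, a bare ring nitrogen and therefore small, and C4, whose adjacent isoxazole carbon carries a methyl group reaching toward the aryl ring. It judged that methyl the main obstacle on that side, though the five-membered ring splays it outward. At the outset it pictured the rings strongly twisted, with nitro and methyl both pushing the aryl ring away from coplanarity, and the nitro group turned partly out of its own ring. In the flat form it saw the favourable pairing, big with small on each side, the nitro group passing N10 while H5 passed C4 and the methyl. The nitro group, it reasoned, had to twist almost perpendicular to its ring to slip past N10, losing conjugation and suffering oxygen to lone-pair repulsion, while H5 was driven into a methyl group able to rotate and offer a gap. It added widened bond angles at C9 and C1 and buckled rings to these costs. Summing them all, it committed to a moderate barrier.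

Gas-phase electronic energy is meant, and barriers count from the starting minimum, save where noted. The turn crosses a barrier of 9.1 kcal/mol in electronic energy. Only one starting conformer was followed. On the barrier in electronic energy the forecaster said 15.0 kcal/mol, which is 5.9 kcal/mol too high. We also write a free energy barrier of 11.0 kcal/mol at 298 K (low modes after Grimme) on the board. The step ends 1.1 kcal/mol above its start in electronic energy. Beside it we note a return barrier of 8.0 kcal/mol in electronic energy. The potential learned to reproduce ωB97M-V/def2-TZVPD energies and forces.

Now we turn to the geometry. At the top the angle between the two ring planes comes to 2°; it is about 85° at the outset and about 85° at the finish. The forecast of 68° for the twist at the start was about 17° too narrow. The torsion angle C6-C1-C9-C4 is 178° at the top. On the edge where C6 faces N10, the closest contact at the top is N3···N10 at 2.54 Å. At the top, where C5 meets C4, H5···H2 is down to 2.04 Å. A turn about C6-N3 comes with the motion. C1-C9 keeps the value 1.49 Å from start to end. The passage with C6 facing C4 was not computed.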